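Student: How high is the barrier when these two molecules trade an ethyl group and a hydrogen, and what does the saddle point look like?

Tutor: Let us begin where a forecaster began who had only the drawn structures to go by. The forecaster pictured a cyclic group transfer in which an alkyl carbon and a hydrogen pass from one molecule to the other. The forecaster reasoned that an alkyl group is a reluctant migrating partner compared with hydrogen. It reasoned that the orbital on the migrating carbon would have to be shared between its old and its new neighbour over a long distance, and that this should be costly. The forecaster also thought that the cumulated product would be bought with a weaker new pi bond than the carbonyl pi bond given up, so the step should cost energy overall. From an energy-costing step with an unwilling alkyl shift the forecaster expected a late transition state. It expected the carbon-carbon bond to be largely broken there and the hydrogen to be on its way to oxygen. For the barrier it guessed a value of the kind it thought typical of carbon-carbon fragmentations that happen in a single event.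

Now to the structures themselves, and then to the calculation. To fix the names, partner A is `C[CH2:9]/[C:8]([CH3:4])=N/C`, which bears H4, C4, C8 and C9, and partner B is `[CH2:2]=[O:6]`, which bears C2 and O6. The whole change is `[O:6]=[CH2:2].C/N=[C:8](\[CH3:4])[CH2:9]C>>CN=[C:8]=[CH2:4].C[CH2:9][CH2:2][OH:6]`. Reading it off the drawing, C2-C9 forms and O6-H4 forms, while C9-C8 breaks and H4-C4 breaks. The products are `[CH2:4]=[C:8]=NC` and `C[CH2:9][CH2:2][OH:6]`. At the transition state the reacting atoms O6, C2, C9, C8, C4 and H4 close a ring of six atoms.

Take the carbon-carbon bond that has to go. In the optimised structures we find C9-C8 at 1.51 Å at the reactant end of the path, and the saddle point has C9-C8 at 2.33 Å at the transition state. On this distance, the forecast of 2.15 Å for C9-C8 is 0.18 Å shorter than the calculated value.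

Next the hydrogen. The path starts with H4-C4 at 1.10 Å at the reactant end of the path, and the saddle point holds H4-C4 at 1.15 Å at the transition state. The forecast of 1.35 Å for H4-C4 is 0.20 Å longer than the calculated value. The two new bonds stand there with C2-C9 at 1.94 Å and O6-H4 at 1.63 Å.

Lengths tell one side of it, and bond orders tell how far each bond has come. A word on the terms: by bond order is meant the Wiberg bond order in the IAO basis, by charge the IAO charge, at B3LYP-D3(BJ)/def2-SVP. For the breaking pair, the bond order of C9-C8 at the transition state, 0.25, is smaller than that of H4-C4, 0.75. For the forming pair, the bond order of O6-H4 at the transition state, 0.15, is smaller than that of C2-C9, 0.57. Expressed as progress, C9-C8 has covered 75% of the way to its product bond order at the transition state, and H4-C4 has covered 20% of the way to its product bond order. On the forming side, C2-C9 has covered 57% of the way to its product bond order, whereas O6-H4 has covered 18% of the way to its product bond order. The hydrogen's two bonds can be set side by side: H4-C4 and O6-H4 are about equally far along at the transition state. Over all four, on average the four forming and breaking bonds stand at 42% of their change in bond order at the transition state. Concerning the place of the saddle point on the path, the blind forecast that the transition state would be late does not hold: the saddle point is central.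

You may also ask which way the electrons go. The computed charges say that partner A has given up 0.35 e of charge at the transition state, and on the oxygen we go from O6 with a charge of -0.36 e at the reactant end of the path to O6 with a charge of -0.55 e at the transition state.

That leaves the energies, and a convention is needed for them: barriers are counted from the separated molecules; unless something else is named they are given in electronic energy, in the gas phase, at ωB97M-V/def2-TZVP//B3LYP-D3(BJ)/def2-SVP. Between the two sides of the equation the calculation gives a 13.0 kcal/mol reaction energy in electronic energy between the separate, relaxed molecules of the two sides at ωB97M-V/def2-TZVP//B3LYP-D3(BJ)/def2-SVP in the gas phase. The climb to the six-atom ring comes out as an 88.2 kcal/mol barrier in electronic energy above the separated molecules at ωB97M-V/def2-TZVP//B3LYP-D3(BJ)/def2-SVP in the gas phase. As to your question of how high, the blind forecast of 52.0 kcal/mol for the barrier in electronic energy above the separated molecules at ωB97M-V/def2-TZVP//B3LYP-D3(BJ)/def2-SVP in the gas phase lies 36.2 kcal/mol under the calculated value.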